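Take this reaction and read the groups at its reacting atoms: `O=c1o[cH:5][cH:3][cH:6][cH:1]1.CC(=O)N(C)[C:2](C)=[CH2:9]>>CC(=O)N(C)[C@@:2]1(C)[C@H:5]2OC(=O)[C@H:1]([CH:6]=[CH:3]2)[CH2:9]1`. The step drawn here, read from left to right, is a Diels-Alder reaction of a 2-pyrone with an alkene.

What do you find on the pyrone? Its ring has six atoms: the ring oxygen, the carbonyl carbon and the four carbons C5, C3, C6 and C1, each of these four bearing one hydrogen. Which of them react? The two ends of the diene do: C5, bonded to the ring oxygen, and C1, bonded to the carbonyl carbon. Now look at the alkene. C9 is a methylene end with two hydrogens. C2 carries a methyl group and an amide nitrogen, and that nitrogen bears a methyl group and an acetyl group.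

Which bonds must change? You can read that from the two sides of the arrow. Two bonds form: C5-C2 joins the oxygen-bearing end of the diene to the substituted alkene carbon, and C1-C9 joins the other end to the methylene carbon. C3-C5 drops to a single bond, C1-C6 drops to a single bond, and C9-C2 drops to a single bond. C6-C3 rises to a double bond.

What is new in the product? You now have a six-membered carbon ring, bridged across C5 and C1 by the ring oxygen and the carbonyl carbon. C2 now bears four non-hydrogen groups: the methyl group, the amide nitrogen, C5 and C9.

Geometries from B3LYP-D3(BJ)/def2-SVP; on them electronic energies in the gas phase, barriers from the separated molecules. Between M06-2X/def2-TZVP and ωB97M-V/def2-TZVP this step's barrier moves by +0.3 kcal/mol: from 22.0 kcal/mol to 22.3 kcal/mol. In its class, 180 steps computed alike, the same change comes to +0.1 kcal/mol in the median and to between -0.3 kcal/mol and +0.4 kcal/mol in eight of ten: this step lies inside that span. The class's median move is small, +0.1 kcal/mol, so it is the allowance that counts; the barrier at ωB97M-V/def2-TZVP of a next step computed alike is estimated by its barrier at M06-2X/def2-TZVP with the class's median added, give or take 0.4 kcal/mol: eight of ten or more of the counted steps lay inside. Taken as it is, this step's barrier at M06-2X/def2-TZVP misses the one at ωB97M-V/def2-TZVP by 0.3 kcal/mol; the sum with the median, 22.1 kcal/mol, is 0.2 kcal/mol off, within the allowance. This step belongs to the 180 steps counted.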